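The reactant side is an allyl aryl ether: a benzene ring with an allyloxy group at one carbon and a cyclopropyl group at the carbon opposite. The whole change as drawn is `C1CC1[c:11]1[cH:10][cH:12][c:1]([O:2][CH2:4][CH:7]=[CH2:8])[cH:3][cH:9]1>>C1CC1[C:11]1=[CH:10][C@@H:12]([CH2:8][CH:7]=[CH2:4])[C:1](=[O:2])[CH:3]=[CH:9]1`. The product is a cyclohexadienone with the allyl group on the ring carbon beside the carbonyl group. C12-C8 forms and O2-C4 breaks, within a six-membered chair at the transition state.

In e, and in the order reactant end of the path, transition state, product end, the labelled atoms bear these IAO charges, at B3LYP-D3(BJ)/def2-SVP: C12 -0.17, -0.15, -0.15; C1 0.19, 0.27, 0.35; O2 -0.33, -0.45, -0.42; C4 -0.04, -0.15, -0.29; C7 -0.13, -0.16, -0.11; C8 -0.29, -0.21, -0.22; C10 -0.14, -0.15, -0.13; C11 0.00, 0.00, 0.00; C9 -0.14, -0.14, -0.11; C3 -0.20, -0.18, -0.19. O2 is the ether oxygen, held between the ring and the allyl chain, and C4 is the methylene carbon bonded to it; among the labelled atoms C4 and O2 have become more negative on the way to the transition state, by 0.11 e and 0.12 e, more than any other. About half of the shift in charge on the labelled atoms is done by the transition state.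

Again reactant end, transition state, product end of the path: the Wiberg orders (IAO basis, at B3LYP-D3(BJ)/def2-SVP) of the bonds that change: C12-C8 0.00, 0.36, 0.94; O2-C4 0.95, 0.29, 0.01; C1-O2 1.05, 1.45, 1.79; C4-C7 1.02, 1.52, 1.96; C12-C1 1.35, 1.17, 0.96; C7-C8 1.97, 1.43, 1.04; C12-C10 1.47, 1.27, 1.03; C10-C11 1.38, 1.53, 1.75; C9-C3 1.43, 1.61, 1.75. C8 is the terminal alkene carbon of the allyl group and C12 is the ring carbon beside the one that carries the oxygen; of the bonds that form or break, O2-C4, which breaks, has come furthest at the transition state, 70% of its change in bond order, and C12-C8, which forms, least, 38%. A synchronicity of 1 would mean that the bonds that form or break (C12-C8 and O2-C4) have all gone through the same share of their change in bond order at the transition state; it is 0.71, and the bonds that only change their order are not counted in it. C4 ends the drawing as a terminal alkene carbon, and O2 ends it as the carbonyl oxygen of the dienone. The Wiberg orders of an atom's own changing bonds, summed at the reactant end of the path, then at the transition state, then at the product end: C4 (O2-C4 and C4-C7): 1.97, 1.81, 1.97, with its lowest value at the transition state; O2 (O2-C4 and C1-O2): 2.00, 1.74, 1.80, with a value at the transition state that is neither its lowest nor its highest by as much as 0.10. For the passage of the allyl group from O2 to C12 the calculation finds a 39.9 kcal/mol barrier in electronic energy above the reactant at its lowest located minimum at ωB97M-V/def2-TZVP//B3LYP-D3(BJ)/def2-SVP in the gas phase.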